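Two bonds form in `C/[N+:1]([CH2-:2])=[CH:6]/C.CO[CH:4]=[CH2:5]>>CO[C@@H:4]1[CH2:2][N:1](C)[C@H:6](C)[CH2:5]1`, C6-C5 and C2-C4. In the same step C6-N1 drops to a single bond and C5-C4 drops to a single bond. The product `CO[C@H:4]1[CH2:5][C@@H:6](C)[N:1](C)[CH2:2]1` carries a ring of five atoms, with N1 joined to both C2 and C6. C4 and C5 are the two carbons of the alkene, and C2 and C6 are the two ends of the other molecule, with N1 between them. That molecule, `C/[N+:1]([CH2-:2])=[CH:6]/C`, is common to both reactions, and they differ in the alkene: `CO[CH:4]=[CH2:5]` in the methoxy member and `C[Se][CH:4]=[CH2:5]` in the methylseleno member. The group that varies stands on C4, an atom that receives a new bond, and selenium replaces oxygen as the atom attached there. C5, the methylene end of the alkene, carries the same two hydrogens in both members and receives the other new bond.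

What does this one exchange do to the barrier? How long are the two new bonds at the transition state in each member? What charge sits on the carbons of the alkene there?

For the energies below, unless something else is named, an energy here is an electronic energy at ωB97M-V/def2-TZVP on geometries from B3LYP-D3(BJ)/def2-SVP in the gas phase and a barrier is counted from the separated molecules. The members are compared by their exo transition states, and the endo ones are left out. Between the two members, going from the methoxy member to the methylseleno member lowers the barrier in electronic energy above the separated molecules at ωB97M-V/def2-TZVP//B3LYP-D3(BJ)/def2-SVP in the gas phase by 4.1 kcal/mol, from 4.7 kcal/mol to 0.6 kcal/mol.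

Turning to the saddle points, by bond order is meant the Wiberg bond order in the IAO basis, by charge the IAO charge, at B3LYP-D3(BJ)/def2-SVP. The transition state is early in both members. The new bond on the carbon that carries the group is C2-C4, and its length is the next question. C2-C4 at the transition state of the methylseleno member, 2.58 Å, is longer than that bond at the transition state of the methoxy member, 2.53 Å. And the bond at the methylene end, C6-C5? C6-C5 at the transition state of the methoxy member, 2.36 Å, is shorter than that bond at the transition state of the methylseleno member, 2.40 Å. How do the two bonds compare inside each member? C6-C5 at the transition state of the methoxy member, 2.36 Å, is shorter than C2-C4, 2.53 Å, and C6-C5 and C2-C4 are about equally far along at the transition state of the methoxy member. C6-C5 at the transition state of the methylseleno member, 2.40 Å, is shorter than C2-C4, 2.58 Å, and C6-C5 and C2-C4 are about equally far along at the transition state of the methylseleno member.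

Both reactions end in the ring of the product. How does the energy of that end compare? The reaction energy in electronic energy between the separate, relaxed molecules of the two sides at ωB97M-V/def2-TZVP//B3LYP-D3(BJ)/def2-SVP in the gas phase for the methoxy member, -67.7 kcal/mol, is higher than that for the methylseleno member, -71.5 kcal/mol.

At C4, the atom that bears the group, the charge on C4 at the transition state of the methoxy member, 0.02 e, is more positive than that at the transition state of the methylseleno member, -0.31 e. At C6, the charge on C6 at the transition state of the methoxy member, -0.09 e, and that at the transition state of the methylseleno member, -0.11 e, are about the same. That leaves C5, the methylene end of the alkene. The charge on C5 at the transition state of the methylseleno member, -0.32 e, is more positive than that at the transition state of the methoxy member, -0.36 e. Does the charge on C5 at the transition state go along with the barrier in this pair? In this pair the lower barrier in electronic energy above the separated molecules at ωB97M-V/def2-TZVP//B3LYP-D3(BJ)/def2-SVP in the gas phase goes with the less negative charge on C5 at the transition state.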